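The bonds to be made in `COC(OC)/[C:5](C)=[S+:3]/[O-:9].CC(=O)[C:8]#[CH:6]>>COC(OC)[C@@:5]1(C)[S:3][O:9][CH:6]=[C:8]1C(C)=O` are C5-C8 and O9-C6, and no bond breaks as drawn. As drawn, from left to right, this step is a 1,3-dipolar cycloaddition of a sulfine (a thiocarbonyl oxide) to an alkyne. The sulfine `COC(OC)/[C:5](C)=[S+:3]/[O-:9]` supplies a chain of three atoms, C5, S3 and O9, with a double bond between C5 and S3 and a single bond between S3 and O9. The formal positive charge stands on S3 and the formal negative charge on O9. Beyond S3, C5 carries a methyl group and a dimethoxymethyl group, whose carbon bears one hydrogen and two methoxy groups. The alkyne `[CH:6]#[C:8]C(C)=O` supplies two atoms, C8 and C6, joined by a triple bond. C6 is the terminal carbon and bears a hydrogen, while C8 bears an acetyl group, with the carbonyl carbon attached directly to the triple bond. The new bonds join the ends of the chain to the ends of the alkyne: C5, the carbon end of the sulfine, bonds to C8, and O9, the oxygen end, bonds to C6. C5-S3 drops to a single bond, and C8-C6 becomes a double bond. The methyl, dimethoxymethyl and acetyl groups take no part in these changes as drawn. New in the uncharged product `COC(OC)[C@@:5]1(C)[S:3][O:9][CH:6]=[C:8]1C(C)=O` is a five-membered ring of C5, S3, O9, C6 and C8. In this ring, C5 is a stereocentre bearing the methyl and dimethoxymethyl groups, and the double bond joins C6, with its hydrogen, to C8, with its acetyl group. Geometries from B3LYP-D3(BJ)/def2-SVP; on them electronic energies in the gas phase, barriers from the separated molecules. 16.9 kcal/mol at M06-2X/def2-TZVP, 17.4 kcal/mol at ωB97M-V/def2-TZVP: this step's barrier moves by +0.5 kcal/mol between the two. Among the 511 steps of its class computed alike the median move is -0.5 kcal/mol; between -1.1 kcal/mol and +0.2 kcal/mol lie eight of ten: this step lies over the upper end of that span. A small median move, -0.5 kcal/mol: on a next step of this class computed alike allow for 0.7 kcal/mol around the barrier at M06-2X/def2-TZVP with the median added: so near the sum came to the barrier at ωB97M-V/def2-TZVP in eight of ten or more of these steps. On this step itself 16.9 kcal/mol with the median added gives 16.4 kcal/mol, 1.0 kcal/mol from the 17.4 kcal/mol at ωB97M-V/def2-TZVP: outside that allowance.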